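The forecaster's first thought on seeing `C[CH:1]=[CH2:4].Fc1ccc([C:9](=[O:7])[O:3][OH:5])cc1>>C[C@H:1]1[CH2:4][O:5]1.Fc1ccc([C:9]([OH:7])=[O:3])cc1` was a question of timing: how far along would the bonds be at the top of the climb?

The step drawn here, read from left to right, is an epoxidation of an alkene by a peracid (the Prilezhaev reaction).

Partner A is `[CH2:4]=[CH:1]C`, which bears C1 and C4, and partner B is `[O:7]=[C:9]([O:3][OH:5])c1ccc(F)cc1`, which bears H5, O3, O5, O7 and C9.

Partner A is the small one, with a methyl group on C1 and with C4 as the methylene end of the double bond. Partner B has a benzene ring with a fluorine para to the carbon that bears C9. In partner B, O5 carries H5 and is joined to O3, O3 is joined to C9, and C9 is double-bonded to O7. Now read across the arrow. The epoxide `C[C@H:1]1[CH2:4][O:5]1` is a three-membered ring. O5 ends up bonded to both alkene carbons, so C4-O5 and C1-O5 are new bonds. The O5-O3 bond breaks, the O5-H5 bond breaks, and H5-O7 forms. In the epoxide, C4-C1 has dropped to a single bond; in the acid, C9-O7 has dropped to a single bond, and O3-C9 has risen to a double bond.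

The forecaster reasoned that the step should be strongly exothermic and that the transition state should therefore sit early. The forecaster reasoned that the methyl group would place the developing positive charge on C1. O5 should then come closer to C4, and that forming bond should still be much longer than in the finished ring. The forecaster expected the hydrogen transfer to be only partly advanced, with the H5-O7 contact tightened yet still long. The para fluorine should make O5 a somewhat better electrophile and should trim the barrier. The methyl group should make the double bond a better nucleophile. The forecaster reasoned that the entropic cost of bringing two molecules together should come on top of the electronic barrier.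

The calculation starts with the geometry. The optimised saddle point has C4-O5 at 2.07 Å at the transition state, against C4-O5 at 1.43 Å at the product end of the path. The blind forecast of 2.00 Å for C4-O5 at the transition state proved 0.07 Å too short, which counts as a hit. The other new carbon-oxygen contact comes in with C1-O5 at 2.09 Å. The peroxide link has O5-O3 at 1.42 Å at the reactant end of the path and then O5-O3 at 1.83 Å at the transition state. The migrating hydrogen sits between its two oxygens with O5-H5 at 1.01 Å and H5-O7 at 1.61 Å. The forecast of 1.55 Å for H5-O7 proved 0.06 Å too short, which counts as a hit.

Lengths are one measure, and the electrons are another. By bond order is meant the Wiberg bond order in the IAO basis, by charge the IAO charge, at B3LYP-D3(BJ)/def2-SVP. The bond order of C4-O5 at the transition state, 0.33, and that of C1-O5, 0.29, are about the same. The bond order of O5-O3 at the transition state, 0.52, is smaller than that of O5-H5, 0.70. C4-O5 stands at 35% of its change in bond order at the transition state, and O5-O3 stands at 47% of its change in bond order. On average the several forming and breaking bonds stand at 28% of their change in bond order. The blind forecast that the transition state would be early holds: this is an early transition state. At the migrating hydrogen, along the path H5-O7 and O5-H5 change together.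

That leaves the energies. Here the level is ωB97M-V/def2-TZVP//B3LYP-D3(BJ)/def2-SVP in the gas phase, energies are told in free energy (low modes after Grimme, 1 atm) and a barrier is measured from the separated molecules, save where something else is named. For the overall change the calculation has a -48.8 kcal/mol reaction energy at ωB97M-V/def2-TZVP//B3LYP-D3(BJ)/def2-SVP in the gas phase, in free energy (low modes after Grimme, 1 atm), between the separate, relaxed molecules of the two sides. Getting ready for the saddle point takes 1.1 kcal/mol of electronic energy to distort partner A into its transition-state shape at B3LYP-D3(BJ)/def2-SVP in the gas phase. Next comes 27.1 kcal/mol of electronic energy to distort partner B into its transition-state shape at B3LYP-D3(BJ)/def2-SVP in the gas phase. Contact between the two brings an electronic interaction energy of -16.1 kcal/mol between the two distorted partners at the transition state at B3LYP-D3(BJ)/def2-SVP in the gas phase. The first figure for the climb is a barrier of 12.2 kcal/mol at B3LYP-D3(BJ)/def2-SVP in the gas phase, in electronic energy, above the separated molecules. The closing figure for the climb is a barrier of 34.6 kcal/mol at ωB97M-V/def2-TZVP//B3LYP-D3(BJ)/def2-SVP in the gas phase, in free energy (low modes after Grimme, 1 atm), above the separated molecules. The blind forecast of 24.0 kcal/mol for the barrier in free energy (low modes after Grimme, 1 atm) above the separated molecules at ωB97M-V/def2-TZVP//B3LYP-D3(BJ)/def2-SVP in the gas phase proved 10.6 kcal/mol too low.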